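Given `CC(=O)[CH:9]=[N+:5]=[N-:3].COC(=O)[C:6]#[N:8]>>COC(=O)[C:6]1=[N:8][N:3]=[N:5][C@H:9]1C(C)=O`, with C9-C6 and N3-N8 to be made and no bond to be broken outright, what barrier does the calculation give for this step? As drawn, from left to right, this step is a 1,3-dipolar cycloaddition of a diazo compound to a nitrile. The diazo partner is `CC(=O)[CH:9]=[N+:5]=[N-:3]`. Its chain runs C9, N5, N3: C9 is double-bonded to N5, N5 is double-bonded to N3, and the formal charges are plus on N5 and minus on N3. C9 carries one hydrogen and an acetyl group, whose carbonyl carbon is attached directly to C9. The nitrile partner is `COC(=O)[C:6]#[N:8]`. C6 is triple-bonded to N8 and carries a methyl ester group through its carbonyl carbon; N8 is terminal and carries nothing else. The new bond C9-C6 joins the carbon end of the diazo chain to the nitrile carbon. The new bond N3-N8 joins the terminal nitrogen of the diazo chain to the nitrile nitrogen. C9-N5 drops to a single bond. C6-N8 drops to a double bond. N5-N3 is drawn as a double bond in the diazo compound and again in the product. The product, `COC(=O)[C:6]1=[N:8][N:3]=[N:5][C@H:9]1C(C)=O`, holds a new five-membered ring of C9, N5, N3, N8 and C6, with no formal charge on N5 or N3. C9 now bears its hydrogen, its acetyl group, N5 and C6, and is drawn as a stereocentre of one configuration. C6 bears the ester group, C9 and the double bond to N8. Gas phase, electronic energies, barriers from the separated molecules; the geometries come from B3LYP-D3(BJ)/def2-SVP. This step's barrier is 22.3 kcal/mol at B3LYP/def2-SVP and 15.5 kcal/mol at B3LYP-D3(BJ)/def2-SVP: it moves by -6.8 kcal/mol. The 47 steps of its class computed alike show -6.6 kcal/mol in the median for that change, eight of ten between -8.7 kcal/mol and -5.2 kcal/mol: this step lies inside that span. Add the class's median to a barrier at B3LYP/def2-SVP: in eight of ten or more of these steps the sum lay within 2.1 kcal/mol of the barrier at B3LYP-D3(BJ)/def2-SVP; on a next step of the class allow for as much. For this step too the sum came within the allowance: 15.7 kcal/mol, 0.2 kcal/mol from its barrier at B3LYP-D3(BJ)/def2-SVP; without the median added the miss is 6.8 kcal/mol; this step is itself among the 47 steps counted.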